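Which bonds have to be made and broken between the labelled atoms in `COC(=O)[c:11]1[n:7][n:1][cH:9][n:4][n:6]1.COC[C:10]#[CH:3]>>COC[C:10]1=[CH:3][C@:11]2(C(=O)OC)[N:7]=[N:1][C@H:9]1[N:4]=[N:6]2`?

As drawn, from left to right, this step is a Diels-Alder reaction of an azine with an alkyne.

Two bonds have to be made, C11-C3 and C9-C10. No bond drawn on the left side is lost outright; the other changes are changes of bond order. The azine is a six-membered ring of two carbons and four nitrogens, with C11 and C9 opposite each other, N7 and N1 on one edge between them, and N6 and N4 on the other. C11 carries a methyl ester group, and C9 carries a hydrogen. The other molecule is a terminal alkyne: C3 carries a hydrogen, and C10 carries a methoxymethyl group. C3-C10 is a triple bond on the left side and a double bond on the right side. C11-N6, C11-N7, N4-C9 and N1-C9 drop to a single bond. N6-N4 and N7-N1 rise to a double bond. The product is one bicyclic molecule with C11 and C9 as its bridgeheads, joined by three bridges of two atoms each: C3 and C10, N7 and N1, N6 and N4. The alkyne end that carries the hydrogen, C3, is bonded to the ester-bearing C11, and C10, with its methoxymethyl group, is bonded to C9. C11 has four neighbours on the right side: C3, N7, N6 and the ester carbon. C9 has C10, N1, N4 and its hydrogen.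

Each reaction energy is taken between the separate, relaxed molecules of the two sides; all energies are electronic energies in the gas phase; the geometries come from B3LYP-D3(BJ)/def2-SVP and stay the same at both levels.

This step's reaction energy reads -47.9 kcal/mol at B3LYP-D3(BJ)/def2-SVP and -42.5 kcal/mol at B3LYP-D3(BJ)/def2-TZVP, a shift of +5.4 kcal/mol.

For this class (182 counted steps), the same change of level shifts the reaction energy by +5.2 kcal/mol in the median, by +4.1 kcal/mol to +6.1 kcal/mol in eight of ten; among those counted, this step lies inside that span.

For a further step in this class, the estimate of the reaction energy at B3LYP-D3(BJ)/def2-TZVP is the value at B3LYP-D3(BJ)/def2-SVP plus 5.2 kcal/mol, allowing 1.1 kcal/mol, as far as that span reaches from the median; the margin is on the shift between the two levels alone, not on how accurate either level is.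

For this step the rule yields -47.9 kcal/mol plus 5.2 kcal/mol, that is -42.7 kcal/mol; the calculation at B3LYP-D3(BJ)/def2-TZVP has -42.5 kcal/mol; the two values lie 0.2 kcal/mol apart, inside the margin; taken over unchanged, the value at B3LYP-D3(BJ)/def2-SVP would lie 5.4 kcal/mol from the one at B3LYP-D3(BJ)/def2-TZVP.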